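`Brc1ccc([S@:5]([S:4][CH3:1])=[O:6])cc1>>[CH2:1]=[S:4].Brc1ccc([S:5][OH:6])cc1`

`COC(=O)C[S@:5](=[O:6])[S:4][CH3:1]>>COC(=O)C[S:5][OH:6].[S:4]=[CH2:1]`

As drawn, from left to right, either reaction is a syn elimination of a thiosulfinate over five centres, giving a thiocarbonyl compound and a sulfenic acid.

Both reactions keep the same working end: a methyl group on S4, S4 joined directly to S5, and O6 double-bonded to S5. Each starting material is a thiosulfinate, with two sulfur atoms linked to each other and oxygen on the S5 end alone. In the 4-bromophenyl member and the (methoxycarbonyl)methyl member alike, O6 takes H1 from the methyl carbon C1. H1-O6 forms, H1-C1 breaks and S4-S5 breaks, while C1-S4 rises to a double bond and S5-O6 drops to a single bond. O6 stays on S5.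

The one change is the group on S5. In the 4-bromophenyl member, S5 carries a benzene ring through a ring carbon, with bromine on the ring carbon opposite. In the (methoxycarbonyl)methyl member, S5 carries a methylene carbon, and that carbon carries the methyl ester group. Either way, the changed group is bonded directly to S5, an atom that loses its bond to S4. No bond inside the group forms or breaks.

S4 leaves with C1 as the thiocarbonyl compound, the same small molecule from both members. The other product is the sulfenic acid, with S5 holding its group and the O6-H1 unit.

Which barrier is the lower is said only for gaps over 1.0 kcal/mol; either member's barrier starts from the reactant at its lowest located minimum; electronic energy and the level B3LYP-D3(BJ)/def2-SVP apply to every barrier here; one set of geometries, from the gas phase, serves both media.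

In the gas phase the calculation gives 18.3 kcal/mol for the 4-bromophenyl member and 16.8 kcal/mol for the (methoxycarbonyl)methyl member; the gap is 1.5 kcal/mol, and the lower barrier is the (methoxycarbonyl)methyl member's.

In a conductor-like polarizable continuum model of toluene the barrier is 18.7 kcal/mol for the 4-bromophenyl member and 17.4 kcal/mol for the (methoxycarbonyl)methyl member; the (methoxycarbonyl)methyl member's is the lower by 1.3 kcal/mol.

From the gas phase to the conductor-like model of toluene the 4-bromophenyl member's barrier moves by +0.4 kcal/mol and the (methoxycarbonyl)methyl member's by +0.6 kcal/mol: the gap (the (methoxycarbonyl)methyl member's barrier less the 4-bromophenyl member's) goes from -1.5 kcal/mol to -1.3 kcal/mol and so moves by 0.2 kcal/mol.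

Across 79 counted pairs of 61 reactions in this class, the sizes of the moves have these medians: 0.5 kcal/mol for a barrier, 0.2 kcal/mol for a gap; for eight of ten gaps the move is 0.4 kcal/mol or less; of the 40 pairs whose gap is called in the gas phase, the order in the conductor-like model of toluene is the same in 36, the reverse in none and too close to call in 4; the count takes in this pair too.

For a further pair of this class, the gap in the conductor-like model of toluene is estimated as the gap in the gas phase, plus or minus 0.4 kcal/mol in eight cases of ten; a barrier by itself moves by 0.5 kcal/mol in the median, at least twice as far as a gap (0.2 kcal/mol); these numbers are on the change of medium alone, not on how true the continuum model is.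

This pair's own move of the gap, 0.2 kcal/mol, lies within the 0.4 kcal/mol that covers eight cases of ten; the pair's order holds: the (methoxycarbonyl)methyl member has the lower barrier in the gas phase and in the conductor-like model of toluene.

How often such an estimate holds was counted on some computed cases of the class; for further cases it may hold less often.

The def2-SVP basis is too small for the bonds of oxidised sulfur. With the geometries unchanged, a better level, ωB97M-V/def2-TZVP, gives gas-phase barriers of 29.9 kcal/mol for the 4-bromophenyl member and 28.0 kcal/mol for the (methoxycarbonyl)methyl member.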